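`Brc1ccc(C[S@@H+:7][SiH2-:8])cc1`

What is the barrier of the step below, and which different numbers can the phrase "the barrier" stand for?

As drawn, S7 carries a formal positive charge and three neighbours, namely H7, Si8 and a methylene group on a para-bromophenyl ring, while Si8 carries a formal negative charge and two further hydrogens: `Brc1ccc(C[S@@H+:7][SiH2-:8])cc1>>Brc1ccc(C[S:7][SiH3:8])cc1`. The step drawn here, read from left to right, is a shift of a hydrogen from sulfur to silicon in the Lewis adduct of a silylene with a single thiol molecule, the second half of the insertion into the S-H bond, computed in the gas phase. Si8-H7 forms and S7-H7 breaks. S7 and Si8 stay joined on both sides of the arrow, and both formal charges are gone on the right. The methylene group and the ring keep all their bonds as drawn.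

How high is the saddle point between these two ends? How far does that number move with the kind of energy, and how far with the level of theory?

Unless something else is named, an energy here is an electronic energy at ωB97M-V/def2-TZVP on geometries from B3LYP-D3(BJ)/def2-SVP in the gas phase and a barrier is counted from the reactant at its lowest located minimum. The calculation gives a barrier of 19.0 kcal/mol at ωB97M-V/def2-TZVP//B3LYP-D3(BJ)/def2-SVP in the gas phase, in electronic energy, above the reactant at its lowest located minimum.

Now the kind of energy, starting from that value. Next comes a barrier of 16.7 kcal/mol at ωB97M-V/def2-TZVP//B3LYP-D3(BJ)/def2-SVP in the gas phase, in electronic energy with zero-point energy, above the reactant at its lowest located minimum. Enthalpy brings a barrier of 16.6 kcal/mol at ωB97M-V/def2-TZVP//B3LYP-D3(BJ)/def2-SVP in the gas phase, in enthalpy, above the reactant at its lowest located minimum. Free energy brings a barrier of 16.6 kcal/mol at ωB97M-V/def2-TZVP//B3LYP-D3(BJ)/def2-SVP in the gas phase, in free energy (harmonic, 1 atm), above the reactant at its lowest located minimum. The treatment of the low modes brings a barrier of 16.7 kcal/mol at ωB97M-V/def2-TZVP//B3LYP-D3(BJ)/def2-SVP in the gas phase, in free energy (low modes after Grimme, 1 atm), above the reactant at its lowest located minimum.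

The standard state of a free energy for dissolved species is the fixed reference concentration to which each species is referred. With that reference, the step has a barrier of 16.6 kcal/mol at ωB97M-V/def2-TZVP//B3LYP-D3(BJ)/def2-SVP in the gas phase, in free energy (harmonic, 1 M), above the reactant at its lowest located minimum. With the low-mode treatment as well, it has a barrier of 16.7 kcal/mol at ωB97M-V/def2-TZVP//B3LYP-D3(BJ)/def2-SVP in the gas phase, in free energy (low modes after Grimme, 1 M), above the reactant at its lowest located minimum.

Now the level of theory. The barrier in electronic energy above the reactant at its lowest located minimum in the gas phase, always with the saddle point and the minima on both sides as optimised at B3LYP-D3(BJ)/def2-SVP, comes to 15.8 kcal/mol at B3LYP-D3(BJ)/def2-SVP, 18.0 kcal/mol at B3LYP-D3(BJ)/6-31G(d), 18.1 kcal/mol at M06-2X/def2-TZVP and 19.0 kcal/mol at ωB97M-V/def2-TZVP. Two of these levels can also be placed as shifts. In the first case, set against B3LYP-D3(BJ)/def2-SVP, B3LYP-D3(BJ)/6-31G(d)//B3LYP-D3(BJ)/def2-SVP raises the barrier, counted from the reactant at its lowest located minimum, by 2.2 kcal/mol; both barriers are in electronic energy in the gas phase. In the second case, set against B3LYP-D3(BJ)/def2-SVP, M06-2X/def2-TZVP//B3LYP-D3(BJ)/def2-SVP raises the barrier, counted from the reactant at its lowest located minimum, by 2.3 kcal/mol; both barriers are in electronic energy in the gas phase.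

Where does the step lead? The step has a reaction energy of -44.9 kcal/mol at B3LYP-D3(BJ)/def2-SVP in the gas phase, in electronic energy, between the minima at the two ends of the path. It also has a reaction energy of -46.4 kcal/mol at ωB97M-V/def2-TZVP//B3LYP-D3(BJ)/def2-SVP in the gas phase, in electronic energy, between the minima at the two ends of the path.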